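What the forecaster had in front of it was a drawing. It had the structures and the list of bonds that change, and it had no number from the calculation. The step as drawn is `N(C(=O)c1ccc(-c2ccccc2)cc1)c1c(c(ccc1)O)[C@]([NH+:3]1CCCC1)([O-:5])OC.c1cc[c:7](=[O:1])[nH:2]c1>>c1(C(Nc2cccc(c2[C@@](OC)([OH:5])[N:3]2CCCC2)O)=O)ccc(cc1)-c1ccccc1.c1cc[c:7]([n:2]c1)[OH:1]`.

In kind, the step is a proton relay via 2-pyridone which converts a zwitterionic tetrahedral adduct into the neutral one.

The substrate is built around one carbon that bears a methoxy group, an aryl ring, the oxygen O5 and the pyrrolidine nitrogen N3. O5 carries a negative charge. N3 carries a positive charge and the hydrogen H3. The aryl ring also bears a hydroxyl group and an amide group. In the pyridone, H2 sits on the ring nitrogen N2, and O1 is doubly bonded to C7, the ring carbon next to N2. In the products, the former H2 sits on O5, the former H3 sits on O1, and N3 is neutral. So O5-H2 and H3-O1 form, while N3-H3 and N2-H2 break.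

In the gas phase the charge separation in the substrate should be costly, so the forecaster expected neutralising it to release a great deal of energy. The forecaster thought the penalty of moving the pyridone to its hydroxy tautomer would be small. The forecaster reasoned that this strong driving force would keep the intrinsic barrier down. Both protons should move along short, pre-organised contacts, and the forecaster reasoned that little reorganisation would be needed. The forecaster expected the loss of zero-point energy in the stretching modes to lower the free energy barrier further.

For the shape of the transition state, the forecaster reasoned that the strongly basic alkoxide would pull H2 first. The forecaster argued that the need to build up basicity at O1 would shift H2 toward O5. The forecaster pictured H2 about central between N2 and O5, slightly closer to the nitrogen.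

Behind both energies and geometries stands a neural network potential named OrbMol v2. The scale is gas-phase free energy (low modes treated after Grimme, 298 K, 1 atm), from the path's first minimum; at the start of the path the molecules form one complex.

Now the height of the step. The calculation finds a 4.3 kcal/mol barrier. The blind guess of 2.0 kcal/mol for the barrier lies 2.3 kcal/mol under the calculated value. For the step as a whole there is a reaction energy of 2.8 kcal/mol, between the minima at either end, the products staying together as one complex. At this level and between these minima the step is uphill, so the forecaster's guess of a strong driving force did not hold. The start is one located arrangement of the partners, in one conformer, which need not be the lowest.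

Next come the bonds themselves, beginning with the proton that sits on the pyrrolidine nitrogen in the drawing. H3 leaves N3 in this step, and the calculation returns N3-H3 of length 1.04 Å at the start of the path and N3-H3 at 1.17 Å at the saddle point. The new bond to O1 shows an H3-O1 distance of 1.34 Å at the saddle point and H3-O1 at 1.01 Å in the path's last minimum.

Wiberg bond orders are those of GFN2-xTB. Around H3 the saddle point carries N3-H3 with a bond order of 0.57 in the transition state and H3-O1 with a bond order of 0.32. The carbon-oxygen bond of the pyridone has O1-C7 with a bond order of 1.31. Around H2 the same structure has N2-H2 with a bond order of 0.20 and O5-H2 with a bond order of 0.65.

That leaves the distances around H2. On the nitrogen side the calculation puts N2-H2 at 1.04 Å in the path's first minimum and N2-H2 at 1.51 Å in the transition structure. The forecast of 1.24 Å for N2-H2 is 0.27 Å shorter than the calculated value. The oxygen side has O5-H2 measuring 1.00 Å at the end of the path and O5-H2 at 1.06 Å at the transition state. The forecast of 1.26 Å for O5-H2 is 0.20 Å longer than the calculated value. The potential stands in for ωB97M-V/def2-TZVPD. A fit to DFT on like steps lowered the energy of the saddle point by three tenths of a kcal/mol. Not drawn is a hydrogen bond at all three points, from a hydroxyl hydrogen of the substrate to O5.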